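`C[N-:5][N+:9]#[C:7]C(F)(F)F.[CH:6]#[CH:4]`

Student: When somebody quotes "the barrier" of this cycloaddition, which number is meant?

Tutor: Look at the ring in which the bonds change. At the saddle point the reacting atoms N5, N9, C7, C6 and C4 form a ring of five atoms. Three of them come from `C[N-:5][N+:9]#[C:7]C(F)(F)F`, where N5 carries a methyl group and the formal negative charge, N9 the formal positive charge, and C7 the trifluoromethyl group. The other two are the carbons of `[CH:6]#[CH:4]`. Two new bonds appear: C7-C6 forms, and N5-C4 forms. The result is the ring of `C[n:5]1[n:9][c:7](C(F)(F)F)[cH:6][cH:4]1`.

That is one saddle point. How high does it lie, and how does its height depend on the kind of energy in which it is quoted? A convention comes before any value: unless something else is named, an energy here is an electronic energy at ωB97M-V/def2-TZVP on geometries from B3LYP-D3(BJ)/def2-SVP in the gas phase, and a barrier is counted from the separated molecules.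

In that convention the calculation finds a 7.7 kcal/mol barrier in electronic energy above the separated molecules at ωB97M-V/def2-TZVP//B3LYP-D3(BJ)/def2-SVP in the gas phase. This is the bare starting value, and every other kind of energy is reached from it by a correction taken from the vibrational frequencies.

What does the zero-point energy do? Here, going from electronic energy to electronic energy with zero-point energy at B3LYP-D3(BJ)/def2-SVP in the gas phase moves the barrier, counted from the separated molecules, by 0.7 kcal/mol, which counts as about the same. The saddle point then stands at an 8.4 kcal/mol barrier in electronic energy with zero-point energy above the separated molecules at ωB97M-V/def2-TZVP//B3LYP-D3(BJ)/def2-SVP in the gas phase.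

Next is the enthalpy, and going from electronic energy to enthalpy at B3LYP-D3(BJ)/def2-SVP in the gas phase moves the barrier, counted from the separated molecules, by 0.0 kcal/mol, which counts as about the same.

What happens on the way to free energy? At this stage going from electronic energy to free energy (harmonic, 1 atm) at B3LYP-D3(BJ)/def2-SVP in the gas phase raises the barrier, counted from the separated molecules, by 11.4 kcal/mol. Quoted in this way, the same saddle point has a 19.1 kcal/mol barrier in free energy (harmonic, 1 atm) above the separated molecules at ωB97M-V/def2-TZVP//B3LYP-D3(BJ)/def2-SVP in the gas phase.

The soft vibrations can be handled differently. In the treatment after Grimme, the entropy of each vibration lies between that of a harmonic oscillator and that of a free rotor, closer to the rotor the softer the vibration is, while zero-point energy and enthalpy stay harmonic. With it the computed value becomes an 18.8 kcal/mol barrier in free energy (low modes after Grimme, 1 atm) above the separated molecules at ωB97M-V/def2-TZVP//B3LYP-D3(BJ)/def2-SVP in the gas phase.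

Last comes the standard state. For the harmonic free energy, going from electronic energy to free energy (harmonic, 1 M) at B3LYP-D3(BJ)/def2-SVP in the gas phase raises the barrier, counted from the separated molecules, by 9.5 kcal/mol, which corresponds to a 17.2 kcal/mol barrier in free energy (harmonic, 1 M) above the separated molecules at ωB97M-V/def2-TZVP//B3LYP-D3(BJ)/def2-SVP in the gas phase. With both choices applied, you may quote a 16.9 kcal/mol barrier in free energy (low modes after Grimme, 1 M) above the separated molecules at ωB97M-V/def2-TZVP//B3LYP-D3(BJ)/def2-SVP in the gas phase.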